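Start with the drawing. The vinyl member is `C=C/[CH:9]=[N+:1](\C)[CH2-:6].C/[CH:8]=[CH:3]/OC(F)(F)F>>C=C[C@H:9]1[N:1](C)[CH2:6][C@@H:8](C)[C@@H:3]1OC(F)(F)F`. On the ylide, C9 carries the vinyl group, C6 is a plain methylene end and N1 between them carries a methyl group. On the alkene, C3 carries the trifluoromethoxy group and C8 a methyl group. C9-C3 and C6-C8 form, and the product has a five-membered ring. In the ethyl member the ylide is `CC/[CH:9]=[N+:1](\C)[CH2-:6]`, with an ethyl group on C9 in place of the vinyl group; the alkene is again `C/C=C/OC(F)(F)F`. The change sits directly on an atom that gains a bond.

From the structures the forecaster reasoned that the vinyl group would conjugate with the ylide and stabilize the starting dipole. The forecaster expected that stabilization to be largely lost at the transition state, and it reasoned that the reaction would have to pay part of it back. The forecaster thought the ethyl group would be a weak donor that left the ylide reactive. The forecaster concluded that the ethyl member would have the lower barrier, and it guessed a size for the gap.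

Here the level is ωB97M-V/def2-TZVP//B3LYP-D3(BJ)/def2-SVP in the gas phase, energies are told in electronic energy and a barrier is measured from the separated molecules, save where something else is named. The blind forecast that the ethyl member would have the lower barrier holds: the barrier in electronic energy above the separated molecules at ωB97M-V/def2-TZVP//B3LYP-D3(BJ)/def2-SVP in the gas phase for the vinyl member, 0.8 kcal/mol, is higher than that for the ethyl member, -3.5 kcal/mol. On the size of the difference, the blind forecast of 2.5 kcal/mol for the gap by which the ethyl member would lie below the other, both barriers taken in electronic energy above the separated molecules at ωB97M-V/def2-TZVP//B3LYP-D3(BJ)/def2-SVP in the gas phase, came out 1.8 kcal/mol too small, which counts as a hit. For the swap at C9, the barrier in electronic energy above the separated molecules at ωB97M-V/def2-TZVP//B3LYP-D3(BJ)/def2-SVP in the gas phase of the ethyl member lies 4.3 kcal/mol below that of the vinyl member. For a second reading of the two barriers, the barrier in electronic energy above the separated molecules at B3LYP-D3(BJ)/def2-SVP in the gas phase for the ethyl member, -6.8 kcal/mol, is lower than that for the vinyl member, -2.5 kcal/mol.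

Now the two transition states. Bond orders are Wiberg bond orders in the IAO basis and charges are IAO charges, at B3LYP-D3(BJ)/def2-SVP. The transition state is early in both members. The bond at the changed carbon is C9-C3, and the atoms around it come with it. The two members are about the same in the share of its change in bond order that C9-C3 has made, the charge on C9, the charge on C3 and the charge on C8, all at the transition state.

The bond to ask about next sits at the other end of the ylide. The share of its change in bond order that C6-C8 has made at the transition state of the ethyl member, 20%, is smaller than that at the transition state of the vinyl member, 31%. Within the ethyl member, C6-C8 and C9-C3 are about equally far along at the transition state of the ethyl member.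

Then comes the end of the step, with the ring closed. The reaction energy in electronic energy between the separate, relaxed molecules of the two sides at ωB97M-V/def2-TZVP//B3LYP-D3(BJ)/def2-SVP in the gas phase for the ethyl member, -81.5 kcal/mol, is lower than that for the vinyl member, -70.9 kcal/mol.

Back at the transition states, the atom to look at is C6. The charge on C6 at the transition state of the vinyl member, -0.26 e, is more positive than that at the transition state of the ethyl member, -0.32 e. Does the charge on C6 go along with the barrier here?

In this pair the lower barrier in electronic energy above the separated molecules at ωB97M-V/def2-TZVP//B3LYP-D3(BJ)/def2-SVP in the gas phase goes with the more negative charge on C6 at the transition state.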